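One bond has to be made and one broken in `CC[SiH2:3][O:7]/[CH:5]=[CH:2]\[C:9](C)=[O:4]>>CC[SiH2:3][O:4]/[C:9](C)=[CH:2]\[CH:5]=[O:7]`: O4-Si3 forms and O7-Si3 breaks. The step drawn here, read from left to right, is a 1,5-shift of a silyl group between the two oxygens of a silyl enol ether of a 1,3-dicarbonyl compound. Silicon carries an ethyl group and two hydrogens and starts on O7, which stands on C5; O4 is the carbonyl oxygen on C9, and C9 bears the methyl group throughout. The chain between the two oxygens is rewritten as well: C9-C2 rises to a double bond and C5-O7 rises to a double bond, and O4-C9 drops to a single bond and C2-C5 drops to a single bond.

The saddle point of this shift and the minima on both sides were optimised at B3LYP-D3(BJ)/def2-SVP in the gas phase, and every other level named below is a single point on those structures. Two questions stay open. How high is the climb from the reactant end of the path to that saddle point? And how far does this number differ from one level to the next?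

Both questions need a convention: energies are given in electronic energy at B3LYP-D3(BJ)/def2-SVP in the gas phase, unless something else is named, and a barrier is counted from the minimum at the reactant end of the path. The shifts come ahead of the barriers themselves, one level at a time. The series opens with the level whose name begins as the geometry's own does, and going from B3LYP-D3(BJ)/def2-SVP to B3LYP/6-31G(d)//B3LYP-D3(BJ)/def2-SVP, in electronic energy in the gas phase, moves the barrier, counted from the minimum at the reactant end of the path, by 0.4 kcal/mol, which counts as about the same. Another name comes next, and going from B3LYP-D3(BJ)/def2-SVP to M06-2X/def2-TZVP//B3LYP-D3(BJ)/def2-SVP, in electronic energy in the gas phase, raises the barrier, counted from the minimum at the reactant end of the path, by 1.3 kcal/mol. A third name keeps that basis set, and here going from B3LYP-D3(BJ)/def2-SVP to ωB97M-V/def2-TZVP//B3LYP-D3(BJ)/def2-SVP, in electronic energy in the gas phase, moves the barrier, counted from the minimum at the reactant end of the path, by 0.1 kcal/mol, which counts as about the same. The series closes on a level with a basis set of its own, where going from B3LYP-D3(BJ)/def2-SVP to ωB97X-D/6-311+G(d,p)//B3LYP-D3(BJ)/def2-SVP, in electronic energy in the gas phase, raises the barrier, counted from the minimum at the reactant end of the path, by 2.1 kcal/mol.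

Now the barriers themselves, in that order of levels, with the geometry's own level at the head and one further level at the end. With the saddle point and the minima on both sides kept as optimised at B3LYP-D3(BJ)/def2-SVP, the barrier in electronic energy above the minimum at the reactant end of the path in the gas phase comes to 5.9 kcal/mol at B3LYP-D3(BJ)/def2-SVP, 5.5 kcal/mol at B3LYP/6-31G(d), 7.2 kcal/mol at M06-2X/def2-TZVP, 5.9 kcal/mol at ωB97M-V/def2-TZVP, 8.0 kcal/mol at ωB97X-D/6-311+G(d,p) and 7.0 kcal/mol at ωB97X-D/def2-TZVP.

What remains is the balance between the two ends of the path, the two drawn isomers, with silicon on O7 in the one and on O4 in the other. The calculation arrives at a reaction energy of 0.4 kcal/mol in electronic energy between the minima at the two ends of the path at B3LYP-D3(BJ)/def2-SVP in the gas phase. Next stands a reaction energy of 0.5 kcal/mol in electronic energy between the minima at the two ends of the path at B3LYP/6-31G(d)//B3LYP-D3(BJ)/def2-SVP in the gas phase. The following two levels give a reaction energy of 1.0 kcal/mol in electronic energy between the minima at the two ends of the path at M06-2X/def2-TZVP//B3LYP-D3(BJ)/def2-SVP in the gas phase and a reaction energy of 0.9 kcal/mol in electronic energy between the minima at the two ends of the path at ωB97M-V/def2-TZVP//B3LYP-D3(BJ)/def2-SVP in the gas phase. The series ends with a reaction energy of 1.0 kcal/mol in electronic energy between the minima at the two ends of the path at ωB97X-D/6-311+G(d,p)//B3LYP-D3(BJ)/def2-SVP in the gas phase and a reaction energy of 1.0 kcal/mol in electronic energy between the minima at the two ends of the path at ωB97X-D/def2-TZVP//B3LYP-D3(BJ)/def2-SVP in the gas phase.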